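Which bonds change in `O=[CH:1][CH:7]1COC1>>[H][H].O=[C:1]=[C:7]1COC1`, and how firmly can we state the barrier of this step?

H1-H7 has to be made, and C1-H1 and C7-H7 have to be broken.

Steps of two public data sets, computed anew, with the same pattern of forming, breaking and order-changing bonds between the same elements make up its class.

Let us go through the structures slowly. The reactant, `O=[CH:1][CH:7]1COC1`, is an oxetane that carries an aldehyde group: a four-membered ring of three carbons and one oxygen, with the aldehyde group on the ring carbon that stands between the two methylene groups. That ring carbon is C7. It bears H7, the aldehyde carbon C1 and the two ring methylene groups. C1 bears the doubly bonded oxygen, H1 and C7. Each of the two reacting carbons therefore carries one hydrogen, and the two carbons are directly bonded to each other. The two hydrogens that leave sit on neighbouring atoms, H1 on C1 and H7 on C7. The ring oxygen, the two methylene groups and the carbonyl oxygen keep their bonds as drawn. At the saddle point, the reacting atoms C1, H1, H7 and C7 form a ring of four atoms. The products are `[H][H]`, the hydrogen molecule, and `O=[C:1]=[C:7]1COC1`, a ketene in which C1-C7 rises to a double bond. C1 now bears two double bonds, one to the oxygen and one to C7, and no hydrogen. C7 bears no hydrogen either, and it stays in its four-membered ring, joined to the two methylene groups.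

Geometries from B3LYP-D3(BJ)/def2-SVP; on them electronic energies in the gas phase, barriers from the minimum at the reactant end of the path.

The barrier of this step: 87.1 kcal/mol at M06-2X/def2-TZVP; 86.4 kcal/mol at ωB97M-V/def2-TZVP; the move, -0.7 kcal/mol.

That move has a median of -0.5 kcal/mol in its class (89 steps computed alike) and runs from -2.1 kcal/mol to +0.2 kcal/mol in eight of ten: this step lies inside that span.

Between M06-2X/def2-TZVP and ωB97M-V/def2-TZVP the class's median move is small, -0.5 kcal/mol: on a next step of this class computed alike it is the allowance that counts: 1.6 kcal/mol around the barrier at M06-2X/def2-TZVP with the median added, as in eight of ten or more of these steps.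

For this step the sum is 86.6 kcal/mol and the barrier at ωB97M-V/def2-TZVP 86.4 kcal/mol: 0.2 kcal/mol apart, within the allowance; taken as it is, the barrier at M06-2X/def2-TZVP misses that at ωB97M-V/def2-TZVP by 0.7 kcal/mol; this step is itself among the 89 steps counted.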